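`O=c1o[cH:4][cH:9][cH:7][cH:5]1.c1cc([CH:8]=[CH2:3])cs1`

The bonds to make are C5-C8 and C4-C3, in `O=c1o[cH:4][cH:9][cH:7][cH:5]1.c1cc([CH:8]=[CH2:3])cs1>>O=C1O[C@@H:4]2[CH:9]=[CH:7][C@H:5]1[C@@H:8](c1ccsc1)[CH2:3]2`. As drawn, from left to right, this step is a Diels-Alder reaction of a 2-pyrone with an alkene. On the left stand two molecules. One is the pyrone `O=c1[cH:5][cH:7][cH:9][cH:4]o1`, a six-membered ring of five carbons and one oxygen, with a carbonyl group on one of the carbons. The other is the alkene `[CH2:3]=[CH:8]c1ccsc1`, a thiophene ring that carries a vinyl group on a beta carbon. On the right stands one molecule, the bridged lactone `O=C1O[C@@H:4]2[CH:9]=[CH:7][C@H:5]1[C@@H:8](c1ccsc1)[CH2:3]2`. The new bonds pair the ends in one way. C5, the ring carbon beside the carbonyl carbon, bonds to C8, the alkene carbon that bears the thiophene ring. C4, the ring carbon beside the ring oxygen, bonds to C3, the methylene end of the alkene. No bond is broken outright. C8-C3 drops to a single bond. In the pyrone ring, C5-C7 drops to a single bond, C9-C4 drops to a single bond, and C7-C9 rises to a double bond. C4 and C5 are the bridgeheads of the product, joined by three bridges of two atoms each: the ring oxygen with the carbonyl carbon, C9 with C7, and C3 with C8. C4, C5 and C8 are drawn as stereocentres in the product. Both reaction energies are taken between the separate, relaxed molecules of the two sides, the reactant side's energy being taken off the product side's; the level is B3LYP-D3(BJ)/def2-SVP in the gas phase, for geometries and harmonic frequencies too; the class is one in which two molecules become one. A correction of +4.6 kcal/mol leads from this step's reaction energy of -23.0 kcal/mol in electronic energy to -18.4 kcal/mol with zero-point energy. Every vibration keeps some energy even at absolute zero, its zero-point energy; one molecule made from two has more vibrations than the two had together. Over 22,029 computed steps of every class in which two molecules become one (up to 28 non-hydrogen atoms), the median correction is +4.5 kcal/mol, four in five from +3.4 kcal/mol to +5.6 kcal/mol; where no class is known, add 4.5 kcal/mol to the electronic reaction energy and keep a margin of 1.1 kcal/mol. That count is mostly of cycloadditions, though, and a whole class of any kind can lie outside its margin. In this one class 317 steps are counted: median correction +4.5 kcal/mol, four fifths of them between +4.1 kcal/mol and +4.9 kcal/mol; this step's own correction lies inside that range. For a further step of the class: add 4.5 kcal/mol to its electronic reaction energy to obtain the one with zero-point energy; margin 0.4 kcal/mol, as far as that range reaches from the median; both margins are on the correction between the two kinds of energy, neither on the level's own error. This step by the coarser rule: -18.5 kcal/mol, against -18.4 kcal/mol from the calculation, a gap of 0.1 kcal/mol, inside that rule's margin of 1.1 kcal/mol. By the class's rule the estimate is -23.0 kcal/mol plus 4.5 kcal/mol, or -18.5 kcal/mol: a gap of 0.1 kcal/mol to the computed -18.4 kcal/mol, inside that rule's margin of 0.4 kcal/mol; on this step neither rule is the closer.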